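Question: what does this one molecule do at its reacting atoms, and how far is the barrier of the step corrected? As drawn, the step is `C=[C:1](/[CH:8]=[CH:4]\C)[CH:6](N)[NH2:5]>>[H]/[N:5]=[CH:6]/N.C=[C:1]=[CH:8][CH2:4]C`, where C6 carries a plain amino group, the amino group of N5 and one hydrogen, and stands next to C1, which carries a methylene group and C8. A carbon-hydrogen bond forms, a carbon-carbon bond breaks, a hydrogen-nitrogen bond breaks, a carbon-carbon single bond becomes a double bond, a carbon-nitrogen single bond becomes a double bond and a carbon-carbon double bond becomes a single bond: this step and the other members of its class, steps that start from one molecule, taken from two public data sets and computed anew, share this pattern of bonds. The class takes in which changing bonds share an atom and leaves out all else in a structure; in size the members go up to 10 non-hydrogen atoms. The reactant is a conjugated diene: one double bond joins C1 to its methylene carbon, a second joins C8 to C4, and a single bond links C1 and C8. C8 bears one hydrogen, while C4 bears one hydrogen and a methyl group. H5 is one of the two hydrogens on N5. At the saddle point, C1, C8, C4, H5, N5 and C6 form a ring of six atoms. The new bond is C4-H5, and N5-H5 breaks. C6-C1 breaks as well, and the molecule separates into two products. C6-N5 rises to a double bond, C1-C8 rises to a double bond, and C8-C4 drops to a single bond. The products are `[H]/[N:5]=[CH:6]/N`, a formamidine whose N5 now bears one hydrogen and whose C6 bears the remaining amino group, and `C=[C:1]=[CH:8][CH2:4]C`, an allene with C1 at its centre and H5 as a second hydrogen on C4. Measured from the minimum at the reactant end of the path, the two barriers share one level, B3LYP-D3(BJ)/def2-SVP, which also gave geometries and harmonic frequencies; the gas counts as ideal, 1 atm, 298.15 K; in this class one molecule passes through the saddle point. To reach a free energy of activation the electronic barrier is corrected for zero-point energy, for thermal enthalpy and, through minus the temperature times its change, for entropy. This step's barrier goes from 46.3 kcal/mol in electronic energy to 41.7 kcal/mol in free energy: by -4.6 kcal/mol. The class is counted over 44 steps: their median correction is -4.2 kcal/mol, and four in five of them fall between -5.0 kcal/mol and -2.7 kcal/mol; the step told here lies inside that range. For a further step of the class: its electronic barrier less 4.2 kcal/mol, margin 1.5 kcal/mol: enough in at least four of five counted steps. Tried on this step: 46.3 kcal/mol with 4.2 kcal/mol taken off comes to 42.1 kcal/mol; the calculation gives 41.7 kcal/mol: 0.4 kcal/mol off, inside the margin. On the same geometries the more reliable ωB97M-V/def2-TZVP gives this step an electronic barrier of 55.0 kcal/mol.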